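On the left of `COc1ccc(/C=C/c2nc3ccccc3[c:9]([Cl:1])n2)cc1.C1CC[NH:7]C1>>COc1ccc(/C=C/c2nc3ccccc3[c:9]([NH+:7]3CCCC3)n2)cc1.[Cl-:1]`, C9 of the substrate carries Cl1, and its ring neighbours are a nitrogen atom and a fusion carbon of the benzo ring. The ring carbon flanked by both ring nitrogens bears a vinyl link to a phenyl ring with a methoxy group. The pyrrolidine contributes N7, a ring nitrogen with one hydrogen and two methylene neighbours. On the right, N7 is bonded to C9, keeps its hydrogen and carries a formal positive charge, while Cl1 appears as chloride, an anion. Between the two sides, C9-N7 forms and C9-Cl1 breaks. What happens here is an attack by a neutral amine on a heteroaryl carbon that carries chlorine. How high is the saddle point between these two sides? Does the answer change with the kind of energy counted? And from which zero is the count made: the two molecules apart, or the two partners in contact? Throughout, barriers count from the separated molecules, as gas-phase electronic energy, except where stated. The origin of structures and energies is a neural network potential, OrbMol v2. The kind of energy comes next, beginning with electronic energy and moving on to free energy. The saddle point has a barrier that comes to 8.0 kcal/mol above the isolated molecules, in electronic energy. The treatment of low modes after Grimme gives each vibration an entropy between that of a harmonic oscillator and that of a free rotor, closer to the rotor the softer the vibration, and leaves zero-point energy and enthalpy harmonic. Free energy (1 atm, 298 K, low modes treated after Grimme) instead of electronic energy raises the barrier from the isolated molecules by 15.3 kcal/mol. On that scale the step has a barrier that comes to 23.3 kcal/mol above the separated molecules, in free energy. Now the zero of the count, which is the second choice to make. From the two partners' complex the electronic barrier is 6.7 kcal/mol higher than from the separate molecules. The saddle point then has a barrier that comes to 14.7 kcal/mol above the two partners' complex, in electronic energy. The same saddle point also has a barrier that comes to 17.2 kcal/mol above the complex of the two partners, in free energy. The right-hand side of the drawn step remains to be placed. This reaction has a reaction energy that comes to -13.3 kcal/mol from the first minimum to the last, the products lying together as an ion pair (from the complex, not from the separated molecules), in electronic energy. The path was traced from a single initial conformer. The potential approximates ωB97M-V with def2-TZVPD. A correction fitted to DFT on steps of this kind lowered the energy of the saddle point by three tenths of a kcal/mol.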